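The reaction as drawn is `c12c(c(nc(NC(=O)c3ccc(-[c:2]4[n:11][n:1][c:7](C)[n:3][n:5]4)cc3)n2)N)N=C(CN1)CO.[CH:10]1CC[CH:9]=1>>Nc1nc(nc2NCC(CO)=Nc12)NC(c1ccc(cc1)[C@@:2]12[N:5]=[N:3][C@@:7]([N:1]=[N:11]1)([C@@H:9]1CC[C@@H:10]12)C)=O`.

Which groups sit at the reacting atoms? The substrate holds a six-membered ring of two carbons and four nitrogens. C7 bears a methyl group and has N1 and N3 as ring neighbours. C2 bears a benzene ring and has N11 and N5 as ring neighbours, and the para position of that benzene ring carries an amide. In the cyclobutene, C9 and C10 are the two alkene carbons, each bonded to a methylene of the four-membered ring.

Which bonds change? C2-C10 forms, and C7-C9 forms in the same step. C10-C9 becomes a single bond. N11-C2, C2-N5, C7-N1 and C7-N3 each drop to a single bond, and N1-N11 and N5-N3 each rise to a double bond. Read left to right, the step is a cycloaddition of an alkene to a tetrazine, as far as the bicycle that still holds nitrogen.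

What should the barrier and the forming bonds look like? The forecaster was given the drawings, the changing bonds, the method and what was asked, and no number. The forecaster reasoned that the ring would be only moderately activated, since the methyl group would donate slightly and the para amide would withdraw modestly. The forecaster judged that the cyclobutene would pay less distortion than an open alkene. The forecaster inferred a value for the barrier from these two points. The forecaster reasoned that C7 would pyramidalize more readily than C2. The forecaster expected C2 to stay nearly planar and keep its conjugation with the benzene ring. It expected C7-C9 to be slightly shorter than C2-C10 at the transition state. The origin of both geometries and energies is OrbMol v2 (a neural network potential). The potential was fitted to ωB97M-V with def2-TZVPD. Geometries and energies both include a correction from a small network trained on related steps at the potential's target DFT level.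

How long are the two new bonds at the transition state? In the optimised structure, C7-C9 in the transition structure, 2.11 Å, is shorter than C2-C10, 2.19 Å. The blind forecast of 2.27 Å for C2-C10 at the saddle point is 0.08 Å longer than the calculated value. The guess of 2.19 Å for C7-C9 is 0.08 Å longer than the calculated value.

How far have the bonds changed there? Wiberg bond orders and charges were taken from GFN2-xTB. The new carbon-carbon contacts show a bond order of 0.27 for C2-C10 in the transition structure and a bond order of 0.31 for C7-C9. The alkene bond has a bond order of 1.52 for C10-C9. At C2 the ring bonds show a bond order of 1.23 for N11-C2 and a bond order of 1.24 for C2-N5. At C7 the ring bonds show a bond order of 1.22 for C7-N1 and a bond order of 1.23 for C7-N3. The nitrogen pairs show a bond order of 1.54 for N1-N11 and a bond order of 1.54 for N5-N3.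

Which partner gives up charge? The cyclobutene has given up electron density at the transition state, and the substrate has taken up electron density at the transition state.

How high is the barrier? Gas-phase electronic energy is meant, measured from the two partners' complex. The step has a barrier that comes to 15.0 kcal/mol. The blind guess of 15.0 kcal/mol for the barrier is exactly the calculated value. A single conformer and arrangement of the partners was followed, and a lower one may exist.

Where does the step end? The calculation closes it with a reaction energy that comes to -22.9 kcal/mol, between the minima at either end.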